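The bromo member: `Br/[CH:9]=[CH:6]/[CH:8]=[CH2:3].CC(C)[CH:4]=[O:1]>>CC(C)[C@@H:4]1[C@@H:9](Br)[CH:6]=[CH:8][CH2:3][O:1]1`. The hydrogen member: `[CH2:9]=[CH:6][CH:8]=[CH2:3].CC(C)[CH:4]=[O:1]>>CC(C)[C@H:4]1[CH2:9][CH:6]=[CH:8][CH2:3][O:1]1`. The two reactions shown share their class: either one, taken from left to right as drawn, is a hetero-Diels-Alder reaction of a diene with a heterodienophile.

Both reactions use the same aldehyde, with an isopropyl group on C4 and its carbonyl between C4 and O1, and both use the same four-carbon chain, running C9, C6, C8, C3. On the left-hand side of each reaction stand two separate molecules: the diene, with double bonds at C9-C6 and C8-C3, and the aldehyde. On the right-hand side stands one molecule, a ring of six atoms, five carbons and one oxygen, running O1, C4, C9, C6, C8, C3 and back to O1.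

Two bonds on the right are absent on the left: C9-C4 and C3-O1. C4-O1 drops to a single bond, as do C9-C6 and C8-C3, and C6-C8 rises to a double bond. No pair of atoms joined on the left is parted on the right.

One group is changed: the bromo member has a bromine atom on C9 where the hydrogen member has a hydrogen atom. C9 is itself an atom whose bonds change, so the group sits directly on such an atom on both sides. On the left, C9 is the end of the diene chain; on the right, it is the ring carbon bonded to C4.

Two reaction energies within 1.0 kcal/mol of each other are too close to call; otherwise the more negative one is named as the lower; either member's reaction energy is a difference between the separate, relaxed molecules of the two sides: right-hand side less left-hand side; the reaction energies compared are electronic ones, from the single level B3LYP-D3(BJ)/def2-SVP; the same structures, those optimised in the gas phase, are used in both media. In the gas phase, -27.6 kcal/mol is computed as the reaction energy of the bromo member, -25.9 kcal/mol as that of the hydrogen member; the difference comes to 1.7 kcal/mol, and the lower value belongs to the bromo member. In a conductor-like polarizable continuum model of acetonitrile the reaction energy of the bromo member is -24.9 kcal/mol and that of the hydrogen member -23.0 kcal/mol; the difference comes to 1.9 kcal/mol, and the lower value belongs to the bromo member. The difference, the hydrogen member's reaction energy less the bromo member's, is itself a reaction energy: that of a formal exchange, the hydrogen member's reaction run forwards and the bromo member's run backwards. On going from the gas phase to the conductor-like model of acetonitrile the reaction energy of the bromo member shifts by +2.7 kcal/mol, the one of the hydrogen member by +2.9 kcal/mol; the difference between the two changes by 0.2 kcal/mol, from +1.7 kcal/mol to +1.9 kcal/mol. Within the class (479 counted pairs from 470 reactions), signs aside, the median is 2.1 kcal/mol for a reaction energy's shift and 0.6 kcal/mol for a difference's change, and 1.3 kcal/mol bounds the change in eight pairs out of ten; for the 337 pairs that can be ranked in the gas phase, the ranking in the conductor-like model of acetonitrile is the same in 318, reversed in 1 and too close to call in 18; that count includes this pair. On a further pair from this class, take the difference in the conductor-like model of acetonitrile to be its value in the gas phase: within 1.3 kcal/mol of that value eight times out of ten; the ranking is kept in 318 of 337 ranked pairs; one reaction energy alone shifts by 2.1 kcal/mol in the median, at least double the 0.6 kcal/mol of a difference; the accuracy of the continuum model is not what these counts test. Held against that rule, this pair's difference changes by 0.2 kcal/mol, within the rule's 1.3 kcal/mol; and the bromo member keeps the lower reaction energy from the gas phase to the conductor-like model of acetonitrile.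

How often such an estimate holds was counted on some computed cases of the class; for further cases it may hold less often.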